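Start with the ring. The reactant `C1=N[C@H](c2cccnc2)C1` is a four-membered ring of three carbons and one nitrogen, with a pyridine ring hanging on it. I put labels on it: `c1cncc([C@H:1]2[N:7]=[CH:9][CH2:5]2)c1`. C1 carries the pyridine ring and one hydrogen. C1 is also bonded to N7 and to C5. That makes four different groups on C1. The pyridine nitrogen stands two bonds from the carbon attached to C1. C5 is a methylene group between C1 and C9. C9 carries one hydrogen and shares the double bond with N7.

Now the bonds. C5-C1 breaks. C5-C9 rises to a double bond. N7-C1 rises to a double bond. C9-N7 drops to a single bond. One bond breaks, none forms, and the ring opens to a chain of four heavy atoms. In that chain C1 keeps its hydrogen and its pyridine ring, C9 keeps one hydrogen, and C5 keeps two.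

So where is the fork? Both paths change the same four bonds. They go by different names, and the names come from the product. The Z-imine path is `c1cncc([C@H:1]2[N:7]=[CH:9][CH2:5]2)c1>>c1cncc(/[CH:1]=[N:7]\[CH:9]=[CH2:5])c1`. The E-imine path is `c1cncc([C@H:1]2[N:7]=[CH:9][CH2:5]2)c1>>c1cncc(/[CH:1]=[N:7]/[CH:9]=[CH2:5])c1`. The two products differ in how the pyridine ring and C9 are placed across N7-C1. I have three questions now. How stretched is the breaking bond at each transition state? How high is each barrier? Does anything at the transition state go along with those barriers?

I take the Z-imine path. The optimised structure shows a C5-C1 distance of 2.16 Å at the Z-imine transition state. Now the E-imine path, and the same bond. The calculation has a C5-C1 distance of 2.09 Å at the E-imine transition state. I also want to place both transition states along their paths. For the changing bonds, bond orders are Wiberg bond orders in the IAO basis, at B3LYP-D3(BJ)/def2-SVP. As for position, the transition state is central in both paths.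

Next come the energies. Energies are given in electronic energy at ωB97M-V/def2-TZVP//B3LYP-D3(BJ)/def2-SVP in the gas phase, unless something else is named, and a barrier is counted from the reactant at its lowest located minimum. Both paths leave from the one reactant, and I set their barriers next to each other. Going from the E-imine path to the Z-imine path raises the barrier in electronic energy above the reactant at its lowest located minimum at ωB97M-V/def2-TZVP//B3LYP-D3(BJ)/def2-SVP in the gas phase by 9.7 kcal/mol, from 30.0 kcal/mol to 39.7 kcal/mol. With both barriers standing, the E-imine path is favoured over the Z-imine path, of the paths computed.

What about the product side? The two chains hold the same atoms in the same sequence. Set side by side, the reaction energy in electronic energy between the separate, relaxed molecules of the two sides at ωB97M-V/def2-TZVP//B3LYP-D3(BJ)/def2-SVP in the gas phase on the Z-imine path, -2.8 kcal/mol, is higher than that on the E-imine path, -9.1 kcal/mol.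

One more pair of barriers belongs here, from the level of the geometries. The barrier in electronic energy above the reactant at its lowest located minimum at B3LYP-D3(BJ)/def2-SVP in the gas phase on the Z-imine path, 35.0 kcal/mol, is higher than that on the E-imine path, 26.2 kcal/mol.

And the C5-C1 distances at the transition states, do they go along with the barrier?

In this pair the lower barrier in electronic energy above the reactant at its lowest located minimum at ωB97M-V/def2-TZVP//B3LYP-D3(BJ)/def2-SVP in the gas phase goes with the shorter C5-C1 distance at the transition state.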